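`C[CH:9]=[O:6].N/[CH:1]=[CH:2]/N`

Four atoms make up the ring in which the bonds change at the saddle point: C9, O6, C1 and C2. The carbonyl carbon C9 and its oxygen O6 belong to `C[CH:9]=[O:6]`; C1 and C2 are the two alkene carbons of `N/[CH:1]=[CH:2]/N`, and each of them bears an amino group.

Which bonds must change to reach `C[CH:9]1[O:6][CH:1](N)[CH:2]1N`? C9-C2 forms and O6-C1 forms. C2-C1 drops to a single bond, and C9-O6 drops to a single bond as well. The product holds the same four atoms in a ring, with the methyl group still on C9.

How high does the saddle point lie, and how does that number move when the level is changed? An energy needs its convention beforehand: the level is B3LYP-D3(BJ)/def2-SVP in the gas phase and the energies are given in electronic energy, unless something else is named; a barrier is counted from the separated molecules. The saddle point and the minima on both sides were optimised at that level, and each other level is a single point on those geometries.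

What does the change of level do to the barrier? According to the calculation, set against B3LYP-D3(BJ)/def2-SVP, M06-2X/def2-TZVP//B3LYP-D3(BJ)/def2-SVP raises the barrier, counted from the separated molecules, by 2.2 kcal/mol, both in electronic energy in the gas phase.

And the remaining level? Here the calculation finds that, set against B3LYP-D3(BJ)/def2-SVP, ωB97M-V/def2-TZVP//B3LYP-D3(BJ)/def2-SVP moves the barrier, counted from the separated molecules, by 0.5 kcal/mol, which counts as about the same, both in electronic energy in the gas phase.

What, then, are the barriers themselves, taken in the same order of levels? The calculation gives that, on the geometries optimised at B3LYP-D3(BJ)/def2-SVP, the saddle point's and those of the minima on both sides, the barrier in electronic energy above the separated molecules in the gas phase comes to 29.1 kcal/mol at B3LYP-D3(BJ)/def2-SVP, 31.3 kcal/mol at M06-2X/def2-TZVP and 29.6 kcal/mol at ωB97M-V/def2-TZVP.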